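The bonds to change in `Cl/[CH:6]=[CH:4]/[CH+][C:5](c1ccccc1)=[CH2:9]>>Cl[C@H:6]1[CH2:9][C+:5](c2ccccc2)C=[CH:4]1` are C9-C6, which has to form, and C9-C5 and C4-C6, which each drop to a single bond. The step drawn here, read from left to right, is a 4 pi electrocyclic ring closure of a pentadienyl cation. The reactant, `[CH2:9]=[C:5]([CH+]/[CH:4]=[CH:6]/Cl)c1ccccc1`, is an open chain of five carbon atoms carrying one positive charge. At one end of the chain stands C6, which bears the chlorine atom and one hydrogen and is doubly bonded to C4. C4 bears one hydrogen and is joined to the central carbon of the chain, an unlabelled atom that bears one hydrogen and, as drawn, the formal positive charge. The central carbon is joined in turn to C5, which carries the phenyl group and is doubly bonded to C9. C9 is a methylene end with two hydrogens. The double bond at C6 and C4 is drawn trans, with the chlorine atom and the central carbon on opposite sides of it. In the reactant the two chain ends, C6 and C9, are joined to each other by no bond. The product, `Cl[C@@H:6]1[CH:4]=C[C+:5](c2ccccc2)[CH2:9]1`, is a ring of five carbon atoms. New in it is the bond between C9 and C6, which closes that ring. C6 now bears the chlorine atom and one hydrogen as a stereocentre, and C9 is a ring methylene. The formal positive charge now stands on C5, the carbon that bears the phenyl group, and the one double bond of the ring as drawn joins C4 to the formerly central carbon. The geometries come from B3LYP-D3(BJ)/def2-SVP; the barriers, electronic energies in the gas phase, count from the reactant at its lowest located minimum. At B3LYP-D3(BJ)/def2-SVP this step's barrier is 7.7 kcal/mol, at ωB97M-V/def2-TZVP 7.4 kcal/mol: a move by -0.3 kcal/mol. Among the 87 steps of its class computed alike the median move is -2.1 kcal/mol; between -4.3 kcal/mol and -0.3 kcal/mol lie eight of ten: this step lies at the upper edge of that span. The barrier at B3LYP-D3(BJ)/def2-SVP with the class's median added came within 2.2 kcal/mol of the barrier at ωB97M-V/def2-TZVP in eight of ten or more of these steps: allow for as much on a next step of the class. On this step itself 7.7 kcal/mol with the median added gives 5.6 kcal/mol, 1.8 kcal/mol from the 7.4 kcal/mol at ωB97M-V/def2-TZVP: within that allowance; taken as it is, the barrier at B3LYP-D3(BJ)/def2-SVP misses that at ωB97M-V/def2-TZVP by 0.3 kcal/mol; this step is itself among the 87 steps counted.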